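`[CH2:5]=[CH:9][CH:6]=[CH2:3].CN(C)C(=O)C[CH:7]=[O:2]`

What does a methyl group on C5 of the diene do to the barrier of its ring-forming addition to an aldehyde with a dimethylamide group in its side chain?

The hydrogen member is drawn as `[CH2:5]=[CH:9][CH:6]=[CH2:3].CN(C)C(=O)C[CH:7]=[O:2]>>CN(C)C(=O)C[C@@H:7]1[CH2:5][CH:9]=[CH:6][CH2:3][O:2]1`, and the methyl member as `C/[CH:5]=[CH:9]/[CH:6]=[CH2:3].CN(C)C(=O)C[CH:7]=[O:2]>>CN(C)C(=O)C[C@@H:7]1[C@H:5](C)[CH:9]=[CH:6][CH2:3][O:2]1`. The aldehyde `CN(C)C(=O)C[CH:7]=[O:2]` carries one hydrogen and a methylene group on its carbonyl carbon C7, and that methylene leads on to the dimethylamide group. O2 is the carbonyl oxygen. The diene ends are C5 and C3, with C9 and C6 between them. C5 bears two hydrogens in the hydrogen member; in the methyl member it bears one hydrogen and the methyl group. C3 is a methylene end in both. The drawn change of bonds can be read off directly: C5-C7 forms and C3-O2 forms, C7-O2 drops to a single bond, C5-C9 and C6-C3 drop to single bonds, and C9-C6 rises to a double bond. A ring of six atoms closes, with O2 in it. The methyl group sits directly on an atom that gains a bond.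

From the structures the forecaster reasoned that an alkyl group on a diene end should raise the diene's filled orbital and speed the addition slightly. The forecaster argued that the methyl group on C5 would also hinder the forming carbon-carbon bond, and that this penalty would slightly outweigh the electronic gain. The forecaster expected the hydrogen member to have the lower barrier and guessed the size of the gap between the two.

What follows is electronic energy at ωB97M-V/def2-TZVP on geometries from B3LYP-D3(BJ)/def2-SVP in the gas phase, with each barrier counted from the separated molecules, wherever nothing else is named. The members are compared by their endo transition states, and the exo ones are left out. On the order of the two barriers, the blind forecast that the hydrogen member would have the lower barrier does not hold: the barrier in electronic energy above the separated molecules at ωB97M-V/def2-TZVP//B3LYP-D3(BJ)/def2-SVP in the gas phase for the methyl member, 23.5 kcal/mol, is lower than that for the hydrogen member, 25.0 kcal/mol. The blind forecast of 1.2 kcal/mol for the gap by which the hydrogen member would lie below the other, both barriers taken in electronic energy above the separated molecules at ωB97M-V/def2-TZVP//B3LYP-D3(BJ)/def2-SVP in the gas phase, came out 2.7 kcal/mol too large. Stated as one difference, the barrier in electronic energy above the separated molecules at ωB97M-V/def2-TZVP//B3LYP-D3(BJ)/def2-SVP in the gas phase of the methyl member lies 1.5 kcal/mol below that of the hydrogen member.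

Now to the transition state of each member. By bond order is meant the Wiberg bond order in the IAO basis, by charge the IAO charge, at B3LYP-D3(BJ)/def2-SVP. The transition state is central in both members. The methyl group stands on C5. The charge on that atom is the next thing to look at. The charge on C5 at the transition state of the hydrogen member, -0.28 e, is more negative than that at the transition state of the methyl member, -0.12 e. At the other reacting atoms and along the two forming bonds, the two members are about the same in the share of its change in bond order that C5-C7 has made, the share of its change in bond order that C3-O2 has made, the charge on C3, the charge on C7 and the charge on O2, all at the transition state.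

The step ends in the six-membered ring of the product. At that end, the reaction energy in electronic energy between the separate, relaxed molecules of the two sides at ωB97M-V/def2-TZVP//B3LYP-D3(BJ)/def2-SVP in the gas phase for the hydrogen member, -28.2 kcal/mol, is lower than that for the methyl member, -26.8 kcal/mol.

The geometry calculation has its own pair of barriers: the barrier in electronic energy above the separated molecules at B3LYP-D3(BJ)/def2-SVP in the gas phase for the hydrogen member, 19.7 kcal/mol, is higher than that for the methyl member, 16.1 kcal/mol.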